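In `C=C/[CH:7]=[N+:9](/C)[O-:1].CN(C)C(=O)C[C:2]#[CH:8]>>C=C[C@H:7]1[N:9](C)[O:1][CH:8]=[C:2]1CC(=O)N(C)C`, the bonds to be made are C7-C2 and O1-C8. C7-N9 drops to a single bond, and the triple bond C2-C8 becomes a double bond. C7 carries the vinyl group, N9 carries the methyl group, and C2 carries the side chain that ends in the dimethylamide group; C8 is the terminal carbon of the alkyne. As drawn, from left to right, this step is a 1,3-dipolar cycloaddition of a nitrone to an alkyne. C7, N9, O1, C8 and C2 make up the five-membered ring of the product, and the formal charges on N9 and O1 are gone there. At the saddle point the reacting atoms form a ring of five atoms. That saddle point and the minima on both sides were optimised at B3LYP-D3(BJ)/def2-SVP, and each further level below is a single point on those structures. How high is the barrier, how large is the reaction energy, and how far do these numbers differ from level to level? The setting, unless another is named: electronic energy, B3LYP-D3(BJ)/def2-SVP, the gas phase, with a barrier measured from the separated molecules. The climb to the saddle point comes out as a barrier of 7.1 kcal/mol at B3LYP-D3(BJ)/def2-SVP in the gas phase, in electronic energy, above the separated molecules. Across the whole step the calculation finds a -44.6 kcal/mol reaction energy at B3LYP-D3(BJ)/def2-SVP in the gas phase, in electronic energy, between the separate, relaxed molecules of the two sides.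

The single points begin with the dispersion term left off, which gives a barrier of 17.3 kcal/mol at B3LYP/def2-SVP//B3LYP-D3(BJ)/def2-SVP in the gas phase, in electronic energy, above the separated molecules. The step then carries a -34.4 kcal/mol reaction energy at B3LYP/def2-SVP//B3LYP-D3(BJ)/def2-SVP in the gas phase, in electronic energy, between the separate, relaxed molecules of the two sides. At B3LYP-D3(BJ)/def2-SVP, in electronic energy, the D3(BJ) dispersion term lowers the barrier, counted from the separated molecules, by 10.2 kcal/mol. Another functional with the same dispersion term and the same basis set gives a barrier of 5.7 kcal/mol at PBE0-D3(BJ)/def2-SVP//B3LYP-D3(BJ)/def2-SVP in the gas phase, in electronic energy, above the separated molecules. Its value for the step is a -51.7 kcal/mol reaction energy at PBE0-D3(BJ)/def2-SVP//B3LYP-D3(BJ)/def2-SVP in the gas phase, in electronic energy, between the separate, relaxed molecules of the two sides. In electronic energy in the gas phase, the change from B3LYP-D3(BJ)/def2-SVP to PBE0-D3(BJ)/def2-SVP//B3LYP-D3(BJ)/def2-SVP lowers the barrier, counted from the separated molecules, by 1.4 kcal/mol.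

One functional with two basis sets comes next. The first pairing yields a barrier of 7.9 kcal/mol at M06-2X/6-31G(d)//B3LYP-D3(BJ)/def2-SVP in the gas phase, in electronic energy, above the separated molecules, and the step carries a -50.8 kcal/mol reaction energy at M06-2X/6-31G(d)//B3LYP-D3(BJ)/def2-SVP in the gas phase, in electronic energy, between the separate, relaxed molecules of the two sides. In electronic energy in the gas phase, the change from B3LYP-D3(BJ)/def2-SVP to M06-2X/6-31G(d)//B3LYP-D3(BJ)/def2-SVP moves the barrier, counted from the separated molecules, by 0.8 kcal/mol: the two values count as about the same. The second pairing yields a barrier of 11.7 kcal/mol at M06-2X/6-311+G(d,p)//B3LYP-D3(BJ)/def2-SVP in the gas phase, in electronic energy, above the separated molecules, and the step carries a -44.0 kcal/mol reaction energy at M06-2X/6-311+G(d,p)//B3LYP-D3(BJ)/def2-SVP in the gas phase, in electronic energy, between the separate, relaxed molecules of the two sides. In electronic energy in the gas phase, the change from B3LYP-D3(BJ)/def2-SVP to M06-2X/6-311+G(d,p)//B3LYP-D3(BJ)/def2-SVP raises the barrier, counted from the separated molecules, by 4.6 kcal/mol. The last single point gives a barrier of 13.4 kcal/mol at ωB97X-D/6-311+G(d,p)//B3LYP-D3(BJ)/def2-SVP in the gas phase, in electronic energy, above the separated molecules, and for the step it gives a -43.8 kcal/mol reaction energy at ωB97X-D/6-311+G(d,p)//B3LYP-D3(BJ)/def2-SVP in the gas phase, in electronic energy, between the separate, relaxed molecules of the two sides. In electronic energy in the gas phase, the change from B3LYP-D3(BJ)/def2-SVP to ωB97X-D/6-311+G(d,p)//B3LYP-D3(BJ)/def2-SVP raises the barrier, counted from the separated molecules, by 6.3 kcal/mol.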